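A: Start from `C[C:7]1=[C:6](N)[NH:2][C:3](=O)C1`. It is a ring of five atoms. N2 carries a hydrogen and sits between C3, the carbonyl carbon, and C6, which bears an amino group. C6 is drawn with a double bond to C7, and C7 carries a methyl group. A methylene group joins C7 to C3.

B: And the product?

A: `[H]/[N:2]=[C:6](\N)[C:7]1(C)C[C:3]1=O`. The amide bond N2-C3 breaks. The bond C3-C7 forms, so a ring of three carbons closes from C3, C7 and the methylene carbon, with the carbonyl oxygen still on C3. C6-C7 drops to a single bond. N2-C6 rises to a double bond. N2, C6 and the amino group now hang outside the small ring as a side chain on C7.

B: Which atoms take part at the saddle point?

A: N2, C3, C7 and C6; there the reacting atoms form a ring of four atoms.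

B: Where were the geometries found?

A: At B3LYP-D3(BJ)/def2-SVP, for the saddle point and the minima on both sides. Every other level is a single point on those geometries.

B: Then the open questions. How high is the climb? How does the number move when the dispersion term is left out? How does it move on going to the other level?

A: One convention before any energy: unless something else is named, an energy here is an electronic energy at B3LYP-D3(BJ)/def2-SVP in the gas phase, and a barrier is counted from the minimum at the reactant end of the path.

B: The dispersion term, then.

A: The calculation gives the following: at B3LYP-D3(BJ)/def2-SVP, in electronic energy, the D3(BJ) dispersion term moves the barrier, counted from the minimum at the reactant end of the path, by 0.2 kcal/mol, which counts as about the same.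

B: And the change of level?

A: According to the calculation, going from B3LYP-D3(BJ)/def2-SVP to M06-2X/def2-TZVP//B3LYP-D3(BJ)/def2-SVP, in electronic energy in the gas phase, moves the barrier, counted from the minimum at the reactant end of the path, by 0.3 kcal/mol, which counts as about the same.

B: Now the barriers themselves.

A: The calculation finds that on the geometries optimised at B3LYP-D3(BJ)/def2-SVP, the saddle point's and those of the minima on both sides, the barrier in electronic energy above the minimum at the reactant end of the path in the gas phase comes to 64.0 kcal/mol at B3LYP-D3(BJ)/def2-SVP, 64.2 kcal/mol at B3LYP/def2-SVP and 64.3 kcal/mol at M06-2X/def2-TZVP.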